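The step as drawn: `Fc1ccc(cc1)[C@H]1[N:3](CC[C@@H]2C3CCN(C2)CC3)CCc2c1cccc2.[CH3:6][Cl:8]>>Fc1ccc([C@@H]2c3ccccc3CC[N@@+:3]2(CC[C@H]2CN3CCC2CC3)[CH3:6])cc1.[Cl-:8]`. What do the structures settle before any energy enters? N3 is a ring nitrogen carrying three carbons: a ring methylene, the ring carbon that bears the fluorophenyl group, and a two-carbon chain that ends at a bicyclic cage holding a second nitrogen. C6 is a methyl carbon bearing three hydrogens and Cl8. On the right, N3 carries four carbons and a formal positive charge, and Cl8 stands alone as chloride. So N3-C6 forms and C6-Cl8 breaks.

As drawn, the step is an SN2 attack on an alkyl halide by a tertiary amine.

What has to be known now? How high does the barrier lie, in which kind of energy, and counted from where? One convention comes before any number: barriers start from the separate molecules, as gas-phase electronic energy, except where stated. OrbMol v2 (a neural network potential) provided energies and coordinates.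

Read that way, what does the saddle point cost? The calculation shows a barrier of 24.1 kcal/mol above the separate molecules, in electronic energy. One initial conformer underlies the barrier.

A sceptic asks next what becomes of that figure once the vibrations are counted. In the treatment after Grimme, each vibration's entropy lies between that of a harmonic oscillator and that of a free rotor, the softer the vibration the closer to the rotor, while zero-point energy and enthalpy stay harmonic. The computed result is a barrier of 37.2 kcal/mol above the isolated molecules, in free energy (Grimme's treatment of low modes, at 298 K and 1 atm). Free energy in place of electronic energy lifts the barrier counted from the isolated molecules by 13.1 kcal/mol.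

Does the zero matter as well? Two partners offer two zeros: apart, or joined in one minimum. For the joined pair, the computation returns a barrier of 27.8 kcal/mol above the two partners' complex, in electronic energy. Counting from the two partners' complex instead of the isolated molecules puts 3.7 kcal/mol on the electronic barrier. And in free energy, the joined pair gives a barrier of 31.1 kcal/mol above the partners' complex, in free energy. The potential approximates ωB97M-V with def2-TZVPD.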